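On the board we have `COc1cccc([C@H:8](C)/[CH:5]=[CH:9]\[CH:2]=[CH2:4])c1>>COc1cccc(/[C:8](C)=[CH:5]\[CH:9]=[CH:2]/[CH3:4])c1`. Let us look at what sits on the reacting atoms. C8 carries a methyl group, an aryl ring with a methoxy group on it, the hydrogen H8 and the start of the chain at C5. At the far end of that chain, C4 is a bare methylene end with nothing on it. Reading across the arrow, H8-C4 forms and H8-C8 breaks. C8-C5 rises to a double bond, and so does C9-C2, while C5-C9 and C2-C4 each drop to a single bond.

The step drawn here, read from left to right, is a [1,5]-sigmatropic hydrogen shift.

We optimise the saddle point and the minima on both sides at B3LYP-D3(BJ)/def2-SVP. Every other level here is a single point on those structures. Two questions stand open for us. How high is this saddle point above the reactant, and how far does that number differ from level to level? What follows is electronic energy at B3LYP-D3(BJ)/def2-SVP in the gas phase, with each barrier counted from the reactant at its lowest located minimum, wherever nothing else is named.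

We begin with what the calculation gives for the optimising level, a barrier that comes to 33.7 kcal/mol above the reactant at its lowest located minimum, in electronic energy at B3LYP-D3(BJ)/def2-SVP in the gas phase. The first single point yields a barrier that comes to 36.8 kcal/mol above the reactant at its lowest located minimum, in electronic energy at M06-2X/6-31G(d)//B3LYP-D3(BJ)/def2-SVP in the gas phase. Its partner with the other basis set yields a barrier that comes to 37.3 kcal/mol above the reactant at its lowest located minimum, in electronic energy at M06-2X/6-311+G(d,p)//B3LYP-D3(BJ)/def2-SVP in the gas phase. The next pair of levels opens with a barrier that comes to 31.6 kcal/mol above the reactant at its lowest located minimum, in electronic energy at PBE0-D3(BJ)/def2-SVP//B3LYP-D3(BJ)/def2-SVP in the gas phase. Its second member closes the list with a barrier that comes to 32.9 kcal/mol above the reactant at its lowest located minimum, in electronic energy at PBE0-D3(BJ)/def2-TZVP//B3LYP-D3(BJ)/def2-SVP in the gas phase.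

Now we write the product beside the reactant and ask for the energy of the whole step. We take the levels in the same order, and the optimising level gives a -6.5 kcal/mol reaction energy between the reactant and the product, each at its lowest located minimum, in electronic energy at B3LYP-D3(BJ)/def2-SVP in the gas phase. The first single point yields a -6.4 kcal/mol reaction energy between the reactant and the product, each at its lowest located minimum, in electronic energy at M06-2X/6-31G(d)//B3LYP-D3(BJ)/def2-SVP in the gas phase. Its partner brings a -5.1 kcal/mol reaction energy between the reactant and the product, each at its lowest located minimum, in electronic energy at M06-2X/6-311+G(d,p)//B3LYP-D3(BJ)/def2-SVP in the gas phase. The next pair opens with a -7.0 kcal/mol reaction energy between the reactant and the product, each at its lowest located minimum, in electronic energy at PBE0-D3(BJ)/def2-SVP//B3LYP-D3(BJ)/def2-SVP in the gas phase. Its second member gives a -6.6 kcal/mol reaction energy between the reactant and the product, each at its lowest located minimum, in electronic energy at PBE0-D3(BJ)/def2-TZVP//B3LYP-D3(BJ)/def2-SVP in the gas phase.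

What separates each single-point barrier from the one at the optimising level? We go through them in the same order once again. For the first single point, in electronic energy in the gas phase, the change from B3LYP-D3(BJ)/def2-SVP to M06-2X/6-31G(d)//B3LYP-D3(BJ)/def2-SVP raises the barrier, counted from the reactant at its lowest located minimum, by 3.1 kcal/mol. For its partner, in electronic energy in the gas phase, the change from B3LYP-D3(BJ)/def2-SVP to M06-2X/6-311+G(d,p)//B3LYP-D3(BJ)/def2-SVP raises the barrier, counted from the reactant at its lowest located minimum, by 3.6 kcal/mol. On to the next pair: in electronic energy in the gas phase, the change from B3LYP-D3(BJ)/def2-SVP to PBE0-D3(BJ)/def2-SVP//B3LYP-D3(BJ)/def2-SVP lowers the barrier, counted from the reactant at its lowest located minimum, by 2.1 kcal/mol. For its second member, in electronic energy in the gas phase, the change from B3LYP-D3(BJ)/def2-SVP to PBE0-D3(BJ)/def2-TZVP//B3LYP-D3(BJ)/def2-SVP moves the barrier, counted from the reactant at its lowest located minimum, by 0.8 kcal/mol: the two values count as about the same.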